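In `C[C:1]#[N+:2][CH2-:6].CCO[C:3](C)=[CH2:8]>>CCO[C@@:3]1(C)[C:1](C)=[N:2][CH2:6][CH2:8]1` the bonds C1-C3 and C6-C8 form, C3-C8 drops to a single bond, and no bond breaks. The step drawn here, read from left to right, is a 1,3-dipolar cycloaddition of a nitrile ylide to an alkene. The nitrile ylide `C[C:1]#[N+:2][CH2-:6]` is drawn with a triple bond between C1 and N2, a formal positive charge on N2 and a formal negative charge on C6. C1 carries a methyl group, and C6 is a methylene carbon bonded to N2. The alkene `CCO[C:3](C)=[CH2:8]` is an ethyl enol ether: C3 carries the ethoxy oxygen and a methyl group, and C8 is the unsubstituted methylene end. The product `CCO[C@:3]1(C)[CH2:8][CH2:6][N:2]=[C:1]1C` holds a new five-membered ring of C3, C1, N2, C6 and C8, and it is drawn with no formal charges. C3 is now a quaternary stereocentre, C1 is joined to N2 by a double bond, and C6 and C8 are adjacent ring methylene carbons. B3LYP-D3(BJ)/def2-SVP, gas phase, for energies, geometries and harmonic frequencies alike; in this class two molecules meet at the saddle point, and both barriers count from the separated molecules. The zero-point energy is the vibrational energy left at absolute zero; the saddle point's share less the starting point's is added to the electronic barrier. This step's barrier: 8.8 kcal/mol in electronic energy, 9.5 kcal/mol with zero-point energy; the correction is +0.7 kcal/mol. Four in five of 111 counted steps of the class show a correction from +0.9 kcal/mol to +1.6 kcal/mol, median +1.3 kcal/mol; this step's correction lies under that range. To estimate a further step of this class, add 1.3 kcal/mol to its electronic barrier and expect to be within 0.4 kcal/mol, as for at least four in five counted steps. 8.8 kcal/mol plus 1.3 kcal/mol makes 10.1 kcal/mol; computed: 9.5 kcal/mol; the gap, 0.6 kcal/mol, lies outside the margin.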